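In `COC[N:4]=[N+:2]=[N-:5]` a methoxymethyl group sits on N4, and the chain of nitrogens runs from N4 through N2 to the terminal N5. In `CO/[CH:3]=[CH:6]/C` each alkene carbon carries one group: C3 a methoxy group and C6 a methyl group.

What do these two molecules become? The step as drawn is `COC[N:4]=[N+:2]=[N-:5].CO/[CH:3]=[CH:6]/C>>COC[N:4]1[N:2]=[N:5][C@H:6](C)[C@H:3]1OC`.

As drawn, from left to right, this step is a 1,3-dipolar cycloaddition of an azide to an alkene.

Which bonds change? N4-C3 is a new bond and N5-C6 is a new bond, so the nitrogen with the methoxymethyl group ends up joined to the carbon with the methoxy group, and the terminal nitrogen ends up joined to the carbon with the methyl group. N4-N2 drops to a single bond, and C3-C6 drops to a single bond. The product `COC[N:4]1[N:2]=[N:5][C@H:6](C)[C@H:3]1OC` holds a ring of five atoms: N4, N2, N5, C6 and C3.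

Where do the geometries come from? The saddle point and the minima on both sides were optimised at B3LYP-D3(BJ)/def2-SVP, and at that saddle point the reacting atoms form a ring of five atoms. Every other level below is a single point on those geometries.

How high is the barrier at each level? Here the level is B3LYP-D3(BJ)/def2-SVP in the gas phase, energies are told in electronic energy and a barrier is measured from the separated molecules, save where something else is named. For the level of the geometries, the calculation finds a 13.0 kcal/mol barrier in electronic energy above the separated molecules at B3LYP-D3(BJ)/def2-SVP in the gas phase. The second level gives a 17.6 kcal/mol barrier in electronic energy above the separated molecules at B3LYP-D3(BJ)/def2-TZVP//B3LYP-D3(BJ)/def2-SVP in the gas phase. The third level gives a 22.0 kcal/mol barrier in electronic energy above the separated molecules at ωB97X-D/def2-TZVP//B3LYP-D3(BJ)/def2-SVP in the gas phase.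

What is the reaction energy at each of these levels? The level of the geometries has a reaction energy that comes to -31.6 kcal/mol in electronic energy between the separate, relaxed molecules of the two sides at B3LYP-D3(BJ)/def2-SVP in the gas phase. The second level has a reaction energy that comes to -24.0 kcal/mol in electronic energy between the separate, relaxed molecules of the two sides at B3LYP-D3(BJ)/def2-TZVP//B3LYP-D3(BJ)/def2-SVP in the gas phase. The third level has a reaction energy that comes to -30.9 kcal/mol in electronic energy between the separate, relaxed molecules of the two sides at ωB97X-D/def2-TZVP//B3LYP-D3(BJ)/def2-SVP in the gas phase.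

How far does each single point stand from the level of the geometries for the barrier of this step? For the second level, in electronic energy in the gas phase, the change from B3LYP-D3(BJ)/def2-SVP to B3LYP-D3(BJ)/def2-TZVP//B3LYP-D3(BJ)/def2-SVP raises the barrier, counted from the separated molecules, by 4.6 kcal/mol. For the third level, in electronic energy in the gas phase, the change from B3LYP-D3(BJ)/def2-SVP to ωB97X-D/def2-TZVP//B3LYP-D3(BJ)/def2-SVP raises the barrier, counted from the separated molecules, by 9.0 kcal/mol.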